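The forecaster's first thought concerned one drawn step: `O=[S@:1]1[O:5][CH2:8][CH:3]=[CH:6][C@@H:9]1c1ccc(F)cc1>>O=[S:1]=[O:5].Fc1ccc(/[CH:9]=[CH:6]/[CH:3]=[CH2:8])cc1`. As drawn, from left to right, this step is a retro-hetero-Diels-Alder loss of sulfur dioxide from a sultine to a diene. What can be read off before any number enters? The ring has six atoms. S1 carries an oxygen outside the ring and is joined to O5 and C9. O5 is joined to C8, a methylene end, and C8 is joined to C3. C3 is double-bonded to C6, C6 is joined to C9, and C9 bears the para-fluorophenyl ring. As drawn, C9-S1 and C8-O5 break. C6-C3 drops to a single bond, C9-C6 and C3-C8 rise to double bonds, and O5-S1 rises to a double bond in the departing sulfur unit.

What has to be known about these two breaking bonds? The forecaster reasoned that both would break in one step. The forecaster reasoned that conjugation with the fluorophenyl ring should ease the cleavage at C9. It reasoned that the benzylic character of that carbon should help as well. The forecaster thought the carbon-sulfur bond long and weak. The forecaster judged the carbon-oxygen bond stronger and shorter, and it expected that bond to lag at the unsubstituted methylene. The carbon-sulfur bond should be stretched further from its normal length than the carbon-oxygen bond at the transition state. And the height of the climb? The forecaster reasoned that the weak linkages to sulfur should make the fragmentation easy; it expected the new conjugation of the diene with the aryl ring to help too. The transition state was expected to sit near the middle of the path.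

Each of these claims needs its own test, and the shape of the path comes before them all. The path has a single stage. How high, then, is the saddle point? The level is ωB97M-V/def2-TZVP//B3LYP-D3(BJ)/def2-SVP in the gas phase and the energies are given in electronic energy, unless something else is named; a barrier is counted from the reactant at its lowest located minimum. The calculation arrives at a barrier in electronic energy above the reactant at its lowest located minimum at ωB97M-V/def2-TZVP//B3LYP-D3(BJ)/def2-SVP in the gas phase that comes to 26.0 kcal/mol. The blind forecast of 23.0 kcal/mol for the barrier in electronic energy above the reactant at its lowest located minimum at ωB97M-V/def2-TZVP//B3LYP-D3(BJ)/def2-SVP in the gas phase was 3.0 kcal/mol too low.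

What do the distances say at that saddle point? The sulfur end comes up for inspection here. The path opens with C9-S1 at 1.95 Å at the reactant end of the path and reaches C9-S1 at 2.46 Å at the transition state. The forecast of 2.50 Å for C9-S1 was 0.04 Å too long, which counts as a hit.

The oxygen end needs the same two values. Here the computed path runs from C8-O5 at 1.44 Å at the reactant end of the path to C8-O5 at 1.87 Å at the transition state. The forecast of 2.05 Å for C8-O5 was 0.18 Å too long.

Which motion carries the molecule across? The saddle point has a single imaginary frequency of 450i cm-1. Of the stretching of the two breaking bonds in the imaginary mode, C9-S1 makes up 8%. Of the stretching of the two breaking bonds in the imaginary mode, C8-O5 makes up 92%.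

Distances leave open what has happened to the bonding, and two definitions are needed for that question. By bond order is meant the Wiberg bond order in the IAO basis, by charge the IAO charge, at B3LYP-D3(BJ)/def2-SVP. What happens to the charge on the atoms that part? The carbon end of the sulfur bond has -0.25 e on C9 at the reactant end of the path and -0.17 e on C9 at the transition state. The ring oxygen has -0.55 e on O5 at the reactant end of the path and -0.63 e on O5 at the transition state.

And the bonds that were drawn as shifting? Inside the carbon chain the saddle point holds a bond order of 1.38 for C9-C6, a bond order of 1.47 for C6-C3 and a bond order of 1.34 for C3-C8. The bond between sulfur and the ring oxygen stands at a bond order of 1.09 for O5-S1.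

That leaves the two bonds on which everything hangs. The bond order of C9-S1 at the transition state, 0.32, is smaller than that of C8-O5, 0.48. C9-S1 stands at 60% of its change in bond order at the transition state, and C8-O5 stands at 49% of its change in bond order. On average the two breaking bonds stand at 55% of their change in bond order. The blind forecast that the transition state would be central holds: the transition state is central.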